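Three nitrogens make up the chain of the first reactant, `CC[N-:8]/[N+:6](C)=[N:7]/C`. N8 carries an ethyl group and the formal negative charge, N6 in the middle carries a methyl group and the formal positive charge, and N7 carries a methyl group and is drawn with a double bond to N6. The two ends of this chain thus differ by one carbon in their alkyl groups. The other reactant, `C[C:5]#[C:9]C`, is the same at both ends, with one methyl group on each of the alkyne carbons C5 and C9, and neither of these carbons carries a hydrogen. The reaction as drawn is `CC[N-:8]/[N+:6](C)=[N:7]/C.C[C:5]#[C:9]C>>CC[N:8]1[N:6](C)[N:7](C)[C:5](C)=[C:9]1C`. As drawn, from left to right, this step is a 1,3-dipolar cycloaddition of an azimine to an alkyne.

Two bonds form, N7-C5 and N8-C9. N7-N6 drops to a single bond, and C5-C9 is drawn triple on the left and double on the right. The drawn product has a ring of five atoms, three nitrogens and two carbons, and every alkyl group stays on the atom that bore it. The formal charges of the left side are gone on the right. What the drawing leaves open is the course of these changes along the reaction path.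

Energies are given in electronic energy at B3LYP-D3(BJ)/def2-SVP in the gas phase and a barrier is counted from the complex of the two partners, unless something else is named. Throughout, the bond orders are of Wiberg's kind, in the IAO basis. The pairs to watch are N7 with C5 and N8 with C9. 23% of the way along the stretch of the path in which the bonds change, the electronic energy at B3LYP-D3(BJ)/def2-SVP in the gas phase lies 15.8 kcal/mol above the complex of the two partners; N7-C5 measures 2.40 Å (bond order 0.15), N8-C9 measures 2.39 Å (0.15).

Where does the transition state lie? 42% of the stretch of the path in which the bonds change lies before the transition state. At the transition state the calculation finds a barrier that comes to 18.6 kcal/mol above the complex of the two partners, in electronic energy at B3LYP-D3(BJ)/def2-SVP in the gas phase. Beside it stands a barrier that comes to 21.6 kcal/mol above the complex of the two partners, in electronic energy at ωB97M-V/def2-TZVP//B3LYP-D3(BJ)/def2-SVP in the gas phase.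

How far have the forming bonds come at that saddle point? Early or late is judged here by the bond orders: on average the two forming bonds have come 30% of their way at the transition state (early under 40%, late over 60%), which makes it early; the place on the way, in per cent of the stretch, is a second measure. Has either of N7-C5 and N8-C9 got further than the other there? N7-C5 and N8-C9 are about equally far along at the transition state.

Do these two bonds change together or one after the other along the path? Along the path N7-C5 and N8-C9 change together. In figures, N7-C5 is half changed at 57% of the stretch of the path in which the bonds change, and N8-C9 is half changed at 58% of that stretch. For the profile as a whole, the path has a single stage.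

The same pairs, N7 with C5 and N8 with C9, remain the ones to read further on. 97% of the way along the stretch of the path in which the bonds change, the electronic energy at B3LYP-D3(BJ)/def2-SVP in the gas phase lies 29.2 kcal/mol below the complex of the two partners; N7-C5 measures 1.53 Å (bond order 0.98), N8-C9 measures 1.56 Å (0.96). From the point at 97% of that stretch the energy has 15.6 kcal/mol yet to fall to the minimum at the product end of the path. The step as a whole comes to a reaction energy of -44.8 kcal/mol between the minima at the two ends of the path, in electronic energy at B3LYP-D3(BJ)/def2-SVP in the gas phase.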